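I start from the drawing: `Fc1cc(F)c[c:7]([B:2]2OCCO2)c1.C[C:4](=[O:3])[OH:6]>>Fc1cc(F)c[cH:7]c1.C[C:4]([O:3][B:2]1OCCO1)=[O:6]`. Two bonds break, B2-C7 and H6-O6. Two bonds form, B2-O3 and C7-H6. C4-O3 drops to a single bond and O6-C4 gains double-bond character. So boron leaves the ring carbon C7 for the carbonyl oxygen O3, and the acid hydrogen H6 moves from O6 to C7. The five-membered ring around B2 stays whole in the product.

The step drawn here, read from left to right, is a protonolysis of a carbon-boron bond by a carboxylic acid through a six-membered ring.

Now the questions. How high is the barrier of this one saddle point? Which kind of energy do I quote it in? From which zero do I count it?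

I commit to one convention now. Unless something else is named, an energy here is an electronic energy at ωB97M-V/def2-TZVP on geometries from B3LYP-D3(BJ)/def2-SVP in the gas phase, and a barrier is counted from the separated molecules.

My reference number is a barrier of 22.7 kcal/mol in electronic energy above the separated molecules at ωB97M-V/def2-TZVP//B3LYP-D3(BJ)/def2-SVP in the gas phase. I step to the zero-point correction and write down a barrier of 20.3 kcal/mol in electronic energy with zero-point energy above the separated molecules at ωB97M-V/def2-TZVP//B3LYP-D3(BJ)/def2-SVP in the gas phase. Enthalpy comes next, and I note a barrier of 19.7 kcal/mol in enthalpy above the separated molecules at ωB97M-V/def2-TZVP//B3LYP-D3(BJ)/def2-SVP in the gas phase. Free energy is the next kind, and I land on a barrier of 33.7 kcal/mol in free energy (harmonic, 1 atm) above the separated molecules at ωB97M-V/def2-TZVP//B3LYP-D3(BJ)/def2-SVP in the gas phase. The low modes get their own treatment, and I note a barrier of 33.8 kcal/mol in free energy (low modes after Grimme, 1 atm) above the separated molecules at ωB97M-V/def2-TZVP//B3LYP-D3(BJ)/def2-SVP in the gas phase.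

Now the standard state. The standard state is the reference concentration or pressure at which each dissolved species enters a free energy. Switching to the molar state, I have a barrier of 31.8 kcal/mol in free energy (harmonic, 1 M) above the separated molecules at ωB97M-V/def2-TZVP//B3LYP-D3(BJ)/def2-SVP in the gas phase. With both changes in place I have a barrier of 31.9 kcal/mol in free energy (low modes after Grimme, 1 M) above the separated molecules at ωB97M-V/def2-TZVP//B3LYP-D3(BJ)/def2-SVP in the gas phase.

The kind of energy is done. Now the zero. Two partners can start apart, or they can start as the complex that they form. The same saddle point now carries a barrier of 30.1 kcal/mol in electronic energy above the complex of the two partners at ωB97M-V/def2-TZVP//B3LYP-D3(BJ)/def2-SVP in the gas phase. It also carries a barrier of 31.0 kcal/mol in free energy (harmonic, 1 atm) above the complex of the two partners at ωB97M-V/def2-TZVP//B3LYP-D3(BJ)/def2-SVP in the gas phase.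

How far apart do the two zeros lie? Counted from the complex of the two partners the barrier in electronic energy at B3LYP-D3(BJ)/def2-SVP in the gas phase is 10.6 kcal/mol higher than counted from the separated molecules. One caution: in a basis of this size each partner borrows the other's basis functions once the two are close, which lowers the complex and the transition state by a few kcal/mol against the separated molecules (basis-set superposition).

My last question: where does the step lead? The path ends with a -14.5 kcal/mol reaction energy in electronic energy between the minima at the two ends of the path at ωB97M-V/def2-TZVP//B3LYP-D3(BJ)/def2-SVP in the gas phase. I also have a -15.0 kcal/mol reaction energy in electronic energy between the minima at the two ends of the path at B3LYP-D3(BJ)/def2-SVP in the gas phase.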